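The bonds to find in `COC(=O)C[C:1]#[N+:6][S-:8].c1cc([C:9]#[CH:4])ccn1>>COC(=O)C[c:1]1[n:6][s:8][c:9](-c2ccncc2)[cH:4]1` are C1-C4 and S8-C9 on the making side, and on the breaking side the drawing has no bond that comes apart outright. As drawn, from left to right, this step is a 1,3-dipolar cycloaddition of a nitrile sulfide to an alkyne.

The nitrile sulfide `COC(=O)C[C:1]#[N+:6][S-:8]` has its reacting end in a row of three atoms: C1 is triple-bonded to N6, which carries a formal plus charge, and N6 is bonded to S8, which carries a formal minus charge. On its other side C1 carries a methylene group, and that methylene is attached to the carbonyl carbon of a methyl ester. The alkyne `[CH:4]#[C:9]c1ccncc1` is an ethynylpyridine: C9 is the inner alkyne carbon, bonded to the pyridine ring at the carbon opposite the ring nitrogen, and C4 is the terminal alkyne carbon, with one hydrogen. The product `COC(=O)C[c:1]1[cH:4][c:9](-c2ccncc2)[s:8][n:6]1` is an isothiazole, a five-membered ring with sulfur and nitrogen bonded to each other, and it is drawn with no formal charges. Going round the ring from the side chain, the atoms are C1, N6, S8, C9 and C4, and then C1 again. The new C1-C4 bond joins the ester-bearing end of the nitrile sulfide to the terminal alkyne carbon. The new S8-C9 bond joins sulfur to the pyridine-bearing alkyne carbon. C1-N6 and C4-C9, each drawn triple on the left, are ring bonds on the right. C4 is the one ring carbon with a hydrogen.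

All energies are electronic energies in the gas phase; by reaction energy is meant the difference between the separate, relaxed molecules of the two sides; the two levels differ in how the energy is computed, not in the structures: the geometries are those of B3LYP-D3(BJ)/def2-SVP. At B3LYP-D3(BJ)/def2-SVP this step's reaction energy is -84.6 kcal/mol; at ωB97M-V/def2-TZVP it is -89.5 kcal/mol; the shift is -4.9 kcal/mol. Within the class, over 396 counted steps, shifts run from -8.3 kcal/mol to -4.7 kcal/mol in eight cases of ten, with a median of -6.5 kcal/mol; among those counted, this step lies inside that span. For a further step of this class, its reaction energy at B3LYP-D3(BJ)/def2-SVP less 6.5 kcal/mol stands for the one at ωB97M-V/def2-TZVP, with a margin of 1.8 kcal/mol (how far that span reaches from its median); such a margin covers the move from one level to the other and says nothing of the error left at the second. Applied to this step, the rule turns -84.6 kcal/mol into -91.1 kcal/mol (less 6.5 kcal/mol), where ωB97M-V/def2-TZVP gives -89.5 kcal/mol; the difference, 1.6 kcal/mol, is inside the margin.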